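`C/[N:5]=[C:8](\c1ccc(C#N)cc1)[O:6][c:2]1ccccc1>>C[N:5]([C:8](c1ccc(C#N)cc1)=[O:6])[c:2]1ccccc1`

`C/[N:5]=[C:8](\c1ccccc1)[O:6][c:2]1ccccc1>>C[N:5]([C:8](c1ccccc1)=[O:6])[c:2]1ccccc1`

One class holds both reactions shown: taken from left to right as drawn, either one is a Chapman rearrangement.

A single change separates the two reactions: the group on C8 is 4-cyanophenyl in the 4-cyanophenyl member and phenyl in the phenyl member. The cyano group stands on the ring carbon opposite the one bonded to C8, and the phenyl member has a hydrogen atom at that ring position. The left-hand side of each reaction is one molecule. In it C8 carries that group, a double bond to N5 and a single bond to O6; N5 carries a methyl group; O6 is bonded to C2, a carbon of an unsubstituted benzene ring. The right-hand side is also one molecule. In both members it has the new bond C2-N5, which the left-hand side lacks, and C2-O6 is lost. C8-N5 drops to a single bond, and O6-C8 rises to a double bond, so N5 on the right-hand side is bonded to three carbons, the methyl carbon, C8 and C2, and O6 to C8 alone. The changed group stands on C8 on both sides. C8 is thus an atom whose bonds change, and the group is bonded directly to it, next to N5 and O6. From C2 it is separated by the chain through C8 and O6 on the left-hand side and through C8 and N5 on the right-hand side.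

Which member has the lower, that is the more negative, reaction energy is said only for differences above 1.0 kcal/mol; the reaction energies compared come from the single level B3LYP-D3(BJ)/def2-SVP, for the gas phase; a reaction energy is, for both members, the difference between the reactant and the product, each at its lowest located minimum, left-hand side subtracted from right-hand side; the structures of reactants and products were optimised once, at B3LYP-D3(BJ)/def2-SVP, and their harmonic frequencies come from that level too; each free energy is that of ideal gases at 1 atm and 298.15 K.

In electronic energy, -22.6 kcal/mol is computed as the reaction energy of the 4-cyanophenyl member, -22.1 kcal/mol as that of the phenyl member, 0.5 kcal/mol from each other: no lower member is named.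

For the reaction energy in free energy the calculation returns -22.3 kcal/mol for the 4-cyanophenyl member and -21.1 kcal/mol for the phenyl member; the difference comes to 1.2 kcal/mol, and the lower value belongs to the 4-cyanophenyl member.

Run the phenyl member's reaction forwards and the 4-cyanophenyl member's backwards, on paper: the energy of that exchange is the phenyl member's reaction energy less the 4-cyanophenyl member's.

From electronic energy to free energy, +0.3 kcal/mol is the shift of the 4-cyanophenyl member's reaction energy and +1.0 kcal/mol that of the phenyl member's; the difference between the two changes by 0.7 kcal/mol, from +0.5 kcal/mol to +1.2 kcal/mol.

In this class, where 178 pairs of 132 reactions are counted, the median shift of a reaction energy is 1.0 kcal/mol in size, the median change of a difference 0.5 kcal/mol; eight in ten differences change by 0.9 kcal/mol or less; 67 pairs can be ranked in electronic energy, and in free energy the ranking is unchanged in 55, reversed in none and lost, as too close, in 12; the pairs counted for the class include this pair.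

Looking ahead to the next pair of this class, estimate the difference in free energy by the one in electronic energy; eight times out of ten the two lie within 0.9 kcal/mol; the lower member stays the lower in 55 of 67 pairs that can be ranked; for a single reaction energy the median shift is 1.0 kcal/mol: at least twice a difference's 0.5 kcal/mol; the counts compare one setting with the other and give no verdict on the harmonic treatment.

The rule, applied to this pair, misses by 0.7 kcal/mol, within the 0.9 kcal/mol allowed; and a ranking is possible in free energy (the 4-cyanophenyl member lower) but not in electronic energy.

How often such an estimate holds was counted on some computed cases of the class; for further cases it may hold less often.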